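Notes to self, azide plus alkyne. The forecaster saw the structures, the bonds that change, the level, the medium and the questions, and every number of the calculation stayed hidden from it. Here is the step as drawn: `Fc1c(F)c(F)c([N:8]=[N+:3]=[N-:4])c(F)c1F.C[C:9]#[C:2]c1ccoc1>>C[c:9]1[n:8](-c2c(F)c(F)c(F)c(F)c2F)[n:3][n:4][c:2]1-c1ccoc1`.

The step drawn here, read from left to right, is a 1,3-dipolar cycloaddition of an azide to an alkyne.

Partner A is `[N-:4]=[N+:3]=[N:8]c1c(F)c(F)c(F)c(F)c1F`, which bears N3, N4 and N8, and partner B is `C[C:9]#[C:2]c1ccoc1`, which bears C2 and C9.

The drawing gives this much. The azide chain runs N8, N3, N4, with N8 on the pentafluorophenyl ring and N4 at the free end. The alkyne runs from C9, which bears the methyl group, to C2, which bears the furan ring. Two bonds form, N8-C9 and N4-C2, and the ring that closes holds five atoms: N8, N3, N4, C2 and C9.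

The forecaster reasoned that the pentafluorophenyl group would pull electron density from the azide and make N4 the more electrophilic end. The forecaster reasoned that the methyl group on C9 would donate weakly and that the furan ring could delocalize into the alkyne. It thought that this ring would make C2 the more nucleophilic carbon, which is probably mistaken, since donation from the ring should make the far carbon, C9, the more nucleophilic one. The forecaster expected a moderately asynchronous approach, with N4-C2 the shorter of the two forming bonds at the transition state. The forecaster judged the alkyne to be unactivated by strong acceptors, and it reasoned that the electron-poor azide and the polarizable furan ring should lower the barrier somewhat. The forecaster concluded that the transition state should lie early, because both forming bonds should still be long and the product ring should be strongly stabilized.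

Now the calculation, geometry to begin with. The path has a single stage, and the saddle point shows a single imaginary frequency of 352i cm-1.

The optimised saddle point has an N8-C9 distance of 2.28 Å at the transition state, set against an N8-C9 distance of 1.37 Å at the product end of the path.

The blind forecast of 2.30 Å for N8-C9 at the transition state was 0.02 Å too long, which counts as a hit.

On the side of the furan ring, the computed structure has an N4-C2 distance of 2.14 Å, set against an N4-C2 distance of 1.37 Å at the product end of the path.

The blind forecast of 2.15 Å for N4-C2 at the transition state was 0.01 Å too long, which counts as a hit.

Turning to the motion at the saddle point, of the stretching of the two forming bonds in the imaginary mode, N4-C2 makes up 68%.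

For the energies, the setting, unless another is named: electronic energy, ωB97M-V/def2-TZVP//B3LYP-D3(BJ)/def2-SVP, the gas phase, with a barrier measured from the complex of the two partners. Across the whole step the calculation has a reaction energy of -66.8 kcal/mol at ωB97M-V/def2-TZVP//B3LYP-D3(BJ)/def2-SVP in the gas phase, in electronic energy, between the minima at the two ends of the path.

What does it take to pull each partner into its shape at the saddle point? The electronic distortion energy of partner B at B3LYP-D3(BJ)/def2-SVP in the gas phase, 11.0 kcal/mol, is smaller than that of partner A, 18.9 kcal/mol. The two distorted partners then meet with an electronic interaction energy of -16.5 kcal/mol between the two distorted partners at the transition state at B3LYP-D3(BJ)/def2-SVP in the gas phase. The 18.9 kcal/mol of electronic energy to distort partner A, the 11.0 kcal/mol of electronic energy to distort partner B and the electronic interaction energy of -16.5 kcal/mol between them add up to the barrier of 13.4 kcal/mol in electronic energy above the separated molecules at B3LYP-D3(BJ)/def2-SVP in the gas phase.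

The climb these notes care about comes out as a 23.1 kcal/mol barrier at ωB97M-V/def2-TZVP//B3LYP-D3(BJ)/def2-SVP in the gas phase, in electronic energy, above the complex of the two partners.

The blind forecast of 24.0 kcal/mol for the barrier in electronic energy above the complex of the two partners at ωB97M-V/def2-TZVP//B3LYP-D3(BJ)/def2-SVP in the gas phase was 0.9 kcal/mol too high, which counts as a hit.

Last question: how far have the bonds come at the saddle point? For that, by bond order is meant the Wiberg bond order in the IAO basis, by charge the IAO charge, at B3LYP-D3(BJ)/def2-SVP. The new links stand at a bond order of 0.23 for N8-C9 at the transition state and a bond order of 0.31 for N4-C2. The links inherited from the two partners stand at a bond order of 1.38 for N8-N3, a bond order of 2.13 for N3-N4 and a bond order of 2.39 for C9-C2. In terms of progress, N8-C9 has covered 19% of the way to its product bond order, and N4-C2 has covered 24% of the way to its product bond order. The two forming bonds have made 21% of their change in bond order on average, and the structure has a synchronicity of 0.87 at the transition state.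

The blind forecast that the transition state would be early holds: the transition state is early.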